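`CCC/[C:7](C)=[S+:2]/[O-:1].c1coc([C:6]#[CH:3])n1>>CCC[C@@:7]1(C)[S:2][O:1][CH:3]=[C:6]1c1ncco1`

`CCC/[C:7](C)=[S+:2]/[O-:1].CC(C)[C:6]#[CH:3]>>CCC[C@@:7]1(C)[S:2][O:1][CH:3]=[C:6]1C(C)C`

Taken from left to right as drawn, the one reaction is a 1,3-dipolar cycloaddition of a sulfine (a thiocarbonyl oxide) to an alkyne and so is the other.

One group is swapped between the two reactions, the group on C6: an oxazol-2-yl ring in the oxazol-2-yl member, an isopropyl group in the isopropyl member. Left-hand side, both members: two molecules. One is the sulfine, where C7 carries a methyl and a propyl group and is double-bonded to S2, with S2 positively charged and O1, bonded to S2, negatively charged. The other is a terminal alkyne, with C6 triple-bonded to C3 and a hydrogen on C3. Right-hand side: one molecule, a ring of five atoms with no formal charges, running C7, S2, O1, C3, C6 and back to C7. Two new bonds: C7-C6 forms and O1-C3 forms. C7-S2 drops to a single bond. C6-C3 is triple on the left and double on the right. As drawn, no pair of atoms bonded on the left is unbonded on the right. The swapped group sits directly on C6, an atom whose bonds change: an alkyne carbon on the left, a ring carbon bonded to C7 and C3 on the right. The oxazol-2-yl group is attached through its ring carbon between nitrogen and oxygen, the isopropyl group through its central carbon.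

Reactants and products keep their gas-phase structures, and the solvent model is applied to these in a single-point calculation; a difference of 1.0 kcal/mol or less is too close to call; above that, the lower reaction energy is the more negative or less positive one; the four reaction energies are electronic energies, computed at B3LYP-D3(BJ)/def2-SVP; for both members the reaction energy is taken between the separate, relaxed molecules of the two sides, right-hand side less left-hand side.

In the gas phase the oxazol-2-yl member shows a reaction energy of -67.1 kcal/mol, the isopropyl member one of -56.7 kcal/mol; the oxazol-2-yl member's reaction energy is the lower of the two, by 10.4 kcal/mol.

The oxazol-2-yl member has a reaction energy of -63.6 kcal/mol in a conductor-like polarizable continuum model of toluene, the isopropyl member one of -54.0 kcal/mol, so that the oxazol-2-yl member lies 9.6 kcal/mol lower.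

The difference, the isopropyl member's reaction energy less the oxazol-2-yl member's, is what a formal exchange would cost or give: the isopropyl member's reaction forwards together with the oxazol-2-yl member's backwards.

On going from the gas phase to the conductor-like model of toluene the reaction energy of the oxazol-2-yl member shifts by +3.5 kcal/mol, the one of the isopropyl member by +2.7 kcal/mol; the difference between the two changes by 0.8 kcal/mol, from +10.4 kcal/mol to +9.6 kcal/mol.

Within the class (566 counted pairs from 461 reactions), one reaction energy shifts by 2.5 kcal/mol and a pair's difference by 0.3 kcal/mol (median sizes); in eight pairs out of ten the difference changes by 0.5 kcal/mol at most; for the 435 pairs that can be ranked in the gas phase, the ranking in the conductor-like model of toluene is the same in 422, reversed in none and too close to call in 13; this pair is part of that count.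

For a pair of the class that was not counted, no correction is applied: the difference in the gas phase is taken over in the conductor-like model of toluene, and eight times out of ten that misses by 0.5 kcal/mol or less; the ranking is kept in 422 of 435 ranked pairs; the 0.3 kcal/mol of a difference compares with 2.5 kcal/mol for a reaction energy on its own: at least double; the counts compare one setting with the other and give no verdict on the continuum model.

For this pair the rule is off by 0.8 kcal/mol, a miss outside the 0.5 kcal/mol that covers eight pairs in ten; the oxazol-2-yl member stays the lower member, in the gas phase and in the conductor-like model of toluene.

How often such an estimate holds was counted on some computed cases of the class; for further cases it may hold less often.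

Oxidised sulfur needs a larger basis than def2-SVP. On the same geometries the more reliable ωB97M-V/def2-TZVP gives gas-phase reaction energies of -55.1 kcal/mol for the oxazol-2-yl member and -45.3 kcal/mol for the isopropyl member.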